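Start with the groups on and next to the reacting atoms, straight from the drawing: `C[C@@]1(C=O)C[C@@H:4]2[CH:8]=[N:2][C@@:1]1(C)[N:7]=[N:9]2>>C[C@@]1(C=O)C[CH:4]=[CH:8][N:2]=[C:1]1C.[N:9]#[N:7]`. The step drawn here, read from left to right, is a retro-Diels-Alder loss of dinitrogen from the bicyclic adduct of an azine and an alkene. C1 carries a methyl group and is bonded to N2, to N7 and to an unlabelled ring carbon, and that neighbour bears a second methyl group and a formyl group. C4 carries one hydrogen and is bonded to C8, to N9 and to a methylene carbon, which ties it back to the same unlabelled carbon. C8 carries one hydrogen too. Note for later: the reactant has C1 and C4 as bridgeheads with three two-atom bridges between them, namely N2 with C8, N7 with N9, and the unlabelled carbon with the methylene carbon. The product side has two separate molecules. One is dinitrogen, made of N7 and N9. The other is a six-membered ring of five carbons and N2. C1-N7 breaks and N9-C4 breaks, which is what releases the dinitrogen. No bond joins a pair of atoms that was unbonded in the reactant. C1-N2 rises to a double bond, C4-C8 rises to a double bond, C8-N2 drops to a single bond, and N7-N9 rises to a triple bond. All energies are electronic energies in the gas phase; the two levels differ in how the energy is computed, not in the structures: the geometries are those of B3LYP-D3(BJ)/def2-SVP; by reaction energy is meant the difference between the separate, relaxed molecules of the two sides. From B3LYP-D3(BJ)/def2-SVP to B3LYP-D3(BJ)/def2-TZVP this step's reaction energy goes from -31.5 kcal/mol to -37.9 kcal/mol: the reaction energy shifts by -6.4 kcal/mol. In this class, with 538 steps counted, the median shift is -5.9 kcal/mol, with eight of ten between -6.4 kcal/mol and -5.3 kcal/mol; this step, one of those counted, lies at the lower end of that span. With a further step of this class in hand, the class's rule gives that step's reaction energy at B3LYP-D3(BJ)/def2-TZVP as the one at B3LYP-D3(BJ)/def2-SVP less 5.9 kcal/mol, usually to within 0.6 kcal/mol, that span's farthest reach from its median; the margin tells how well the one level can stand in for the other in this class, not how accurate either is. For this step the rule yields -31.5 kcal/mol less 5.9 kcal/mol, that is -37.4 kcal/mol; the value computed at B3LYP-D3(BJ)/def2-TZVP is -37.9 kcal/mol, a gap of 0.5 kcal/mol, inside the margin.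

How often such an estimate holds was counted on some computed cases of the class; for further cases it may hold less often.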